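How do the two reactions below compare, from the bonds that change in each to what the calculation gives for them? The first reaction is `C[N:9]([CH2:8][O:1]N)[CH2:4]C>>C[N:9]=[CH2:8].C[CH2:4][O:1]N`, and the second reaction is `C/[C:12](=[N:3]/[CH3:10])[CH2:13]C>>C[CH3:13].C[C-:12]=[N+:3]=[CH2:10]`.

The reactant of the first reaction is one open-chain molecule with seven heavy atoms and no ring. Its tertiary amine nitrogen N9 carries three carbon groups: a methyl group, an ethyl group attached through C4, and a methylene group, C8. C8 is bonded to N9 on one side and to the oxygen O1 on the other, so one carbon links N9 and O1. O1 in turn is bonded to a further nitrogen, unlabelled, which bears two hydrogens and closes the chain. N9 has no hydrogen on it; of the twelve hydrogens, ten sit on the four carbons and two on that terminal amino nitrogen.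

Four bonds change, and all four lie among the atoms C4, N9, C8 and O1. C4-N9 breaks, and the ethyl group leaves nitrogen. C4-O1 forms, and the same ethyl group now stands on oxygen. C8-O1 breaks, which opens the chain between the methylene carbon and oxygen. C8-N9 rises to a double bond. So one bond forms, two bonds break and one bond changes its order. At the transition state the reacting atoms form a ring of four atoms, with C4, N9, C8 and O1 in that order round it.

Two molecules come out. One is the imine of the drawing: C8 is now a terminal methylene carbon doubly bonded to N9, and N9 keeps its methyl group. The other holds the ethyl group on O1, and O1 keeps its bond to the amino nitrogen, so an ethoxy group now stands on that nitrogen. New at the end are a carbon-nitrogen double bond and a bond from oxygen to the ethyl group; gone are the tertiary amine and the link between the methylene carbon and oxygen. Every hydrogen of the reactant stays on the atom that carried it. One computed step carries the reactant over to both products. Each barrier is counted from the minimum at the reactant end of the path; all stand at ωB97M-V/def2-TZVP on geometries from B3LYP-D3(BJ)/def2-SVP in the gas phase. Temperature 298.15 K; zero-point and thermal terms from a frequency calculation at B3LYP-D3(BJ)/def2-SVP. For the first reaction, in kcal/mol: 88.6 in electronic energy, 84.5 with zero-point energy, 84.9 as an enthalpy, 84.3 as a free energy (harmonic, 1 atm), 84.2 as a free energy (low modes after Grimme, 1 M).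

The reactant of the second reaction is another open-chain molecule, with six heavy atoms and no ring. Its central group is an imine: C12 is doubly bonded to the nitrogen N3. C12 also carries a methyl group and an ethyl group attached through C13, and N3 carries a methyl group, C10. The molecule holds no oxygen, and N3 bears no hydrogen. All eleven hydrogens sit on carbon: three on each of the three methyl groups and two on C13.

Four bonds change here as well. C13-C12 breaks, and the ethyl group leaves the imine carbon. C13-H10 forms, and C13 takes up a hydrogen. C10-H10 breaks, and H10 is the atom that moves: it starts on the methyl group on N3 and ends on C13. C10-N3 rises to a double bond. The double bond between C12 and N3 is drawn on both sides of the arrow.

Two molecules come out here too. One is ethane, made of C13 with the former H10 on it and the methyl group that C13 carried. The other is a chain of four heavy atoms: C10 as a terminal methylene carbon, then N3, then C12, then the methyl group on C12. N3 now has two double bonds and a formal plus charge, and C12 has a formal minus charge. New at the end are that pair of formal charges, the second double bond at N3 and a neutral hydrocarbon; gone is the carbon-carbon link between the ethyl group and the imine carbon. A single computed step leads from the imine to both products. From electronic energy to free energy, the second reaction's barrier in kcal/mol reads 93.6 (electronic energy), 87.7 (zero-point energy added), 88.2 (enthalpy), 86.3 (free energy, harmonic, 1 atm), 86.8 (free energy, low modes after Grimme, 1 M).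

In each drawing one molecule stands to the left of the arrow. Moving the standard state from 1 atm to 1 M leaves both free-energy barriers as they are: in each reaction one species goes in and one saddle point comes out. The low modes' treatment after Grimme moves the first reaction's barrier by -0.1 and the second's by +0.5 kcal/mol in the last step, apart from the standard state.

Read off the drawings, the two reactions share a shape. Each takes one open-chain molecule with a nitrogen inside the chain and ends with two molecules. In each, an ethyl group comes away from the atom that held it: an amine nitrogen in the first reaction, an imine carbon in the second. In each, a carbon on nitrogen ends as a terminal methylene carbon doubly bonded to that nitrogen. What moves is another matter: the ethyl group itself goes to oxygen in the first reaction, while in the second a hydrogen goes to the ethyl carbon. The first reactant holds an oxygen and two nitrogens; the second holds one nitrogen and no other atom besides carbon and hydrogen. The first reaction ends with two uncharged molecules; the second ends with one uncharged hydrocarbon and one molecule bearing a pair of formal charges.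

For the two fragmentations side by side, in the second reaction a hydrogen is among the atoms whose bonds form or break, in the first reaction none is; both start from one molecule and end as more than one; the two are paired because their electronic barriers lie within 5.0 kcal/mol, their heavy atoms within three, they share no molecule and are not of one class. The second reaction's barrier is the higher in both: by 5.0 kcal/mol in electronic energy and by 2.6 kcal/mol in free energy (low modes after Grimme, 1 M), a gap narrower by 2.4 kcal/mol. Zero-point energy changes the first reaction's barrier less the second's by +1.8, the step to enthalpy by -0.1, the step to free energy by +1.3 and the last step by -0.6 kcal/mol: +2.4 kcal/mol in all, from -5.0 kcal/mol in electronic energy to -2.6 kcal/mol in free energy (low modes after Grimme, 1 M); a plus raises the first reaction's barrier against the second's. No other step moves the gap as far as zero-point energy does; among pairs of this kind (a hydrogen at the changing bonds in one reaction alone; both from one molecule to more than one) drawn as this one is, computed alike, in which one step leads at all, it is that step in 81 of every 100; zero-point energy and the last step pull against each other. With zero-point energy the second reaction's barrier changes by -5.9 and the first reaction's by -4.1 kcal/mol: the lower step, by 1.8 kcal/mol, is the second reaction's. C10-H10 breaks in the methyl group on N3, at the nitrogen end of the imine. Counting the hydrogens on the two drawn reactants, the first reaction has twelve modes above 2,500 cm-1 in the reactant and twelve at the saddle point; the second has eleven and ten; in both the first count equals the number of bonds to hydrogen atoms; in the second reaction one bond to hydrogen breaks, C10-H10, and one such mode is missing at the saddle point; in the first reaction none breaks and none is missing. Taking the stretches of bonds to hydrogen apart from everything else in both reactants, the modes above 2,500 cm-1 move the first reaction's barrier by +0.3 and the second's by -4.4 kcal/mol: the second reaction's part is the lower by 4.7 kcal/mol; all other modes together move the first's by -4.4 and the second's by -1.5 kcal/mol. Between the ethyl shift to oxygen and the hydrogen shift to carbon, as in 82 of 100 pairs of this kind, the reaction with a hydrogen among the atoms whose bonds form or break has the lower zero-point step; this share is counted over all pairs of the kind, and asks only which zero-point step is the lower. In the second reaction one stretch of a bond to hydrogen, a mode above 2,500 cm-1, is there in the reactant and not at the saddle point: that of the bond that breaks; its zero-point energy comes off the barrier; all other modes together take back 2.9 kcal/mol of the 4.7 kcal/mol that the modes above 2,500 cm-1 put between the two zero-point steps.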